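`CC(C)O[C@@H:4]1[C:3](C)=[CH:1][S:7]1>>CC(C)O/[CH:4]=[C:3](\C)[CH:1]=[S:7]`

`CC(C)(C)[C@@H:4]1[C:3](C)=[CH:1][S:7]1>>CC(C)(C)/[CH:4]=[C:3](\C)[CH:1]=[S:7]`

As drawn, from left to right, either reaction is a four-electron ring opening of a 2H-thiete.

Same in both the isopropoxy member and the tert-butyl member: the reactant is a four-membered ring of three carbons and one sulfur, with one double bond in the ring. Going round the ring: S7, C1, C3, C4. C1-C3 is the ring double bond, C1 has a hydrogen, C3 has a methyl group, and C4 has a hydrogen. One bond breaks, S7-C4, and none forms, so the ring opens. S7-C1 rises to a double bond. C3-C4 rises to a double bond. C1-C3 drops to a single bond. The one changed group sits directly on C4, at one end of the breaking bond: an isopropoxy group, attached through oxygen, in the isopropoxy member; a tert-butyl group, attached through its quaternary carbon, in the tert-butyl member. Each product is an open-chain thioaldehyde with S7 at its end.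

Both media use one set of geometries, optimised in the gas phase; gaps of 1.0 kcal/mol or less are left uncalled; every barrier below is an electronic energy at B3LYP-D3(BJ)/def2-SVP; a barrier means, for both members, the height above the reactant at its lowest located minimum.

In the gas phase, the isopropoxy member has a barrier of 8.8 kcal/mol and the tert-butyl member one of 24.0 kcal/mol: the two lie 15.2 kcal/mol apart, and the isopropoxy member has the lower barrier.

For the isopropoxy member the barrier in a conductor-like polarizable continuum model of acetonitrile is 6.4 kcal/mol, for the tert-butyl member it is 22.4 kcal/mol, a gap of 16.0 kcal/mol with the isopropoxy member as the lower.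

From the gas phase to the conductor-like model of acetonitrile the isopropoxy member's barrier moves by -2.4 kcal/mol and the tert-butyl member's by -1.6 kcal/mol; with its sign, as the tert-butyl member's barrier less the isopropoxy member's, the gap reads +15.2 kcal/mol and then +16.0 kcal/mol: a move of 0.8 kcal/mol.

Over 114 counted pairs, made of 91 reactions of this class, 1.2 kcal/mol is the median size of a barrier's move and 0.4 kcal/mol that of a gap's; eight of ten gaps move by 0.9 kcal/mol or less; of the 72 pairs whose gap is called in the gas phase, the order in the conductor-like model of acetonitrile is the same in 67, the reverse in none and too close to call in 5; this pair is among those counted.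

Should a further pair of this class come up, take the gap in the gas phase as the estimate of the gap in the conductor-like model of acetonitrile, usually to within 0.9 kcal/mol; a single barrier is another matter: its median move, 1.2 kcal/mol, is at least twice the gap's, 0.4 kcal/mol; none of these numbers says how accurate the continuum model is.

This pair's own move of the gap, 0.8 kcal/mol, lies within the 0.9 kcal/mol that covers eight cases of ten; the isopropoxy member has the lower barrier in the gas phase and in the conductor-like model of acetonitrile alike: the order holds.

How often such an estimate holds was counted on some computed cases of the class; for further cases it may hold less often.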